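Notes on this step: `Cn1c([c:4](c(C)n1)[Cl:8])C(=O)NCc1c(cccc1)C(F)(F)F.c1ccc[n-:3]1>>c1[n:3](-[c:4]2c(n(C)nc2C)C(=O)NCc2c(cccc2)C(F)(F)F)ccc1.[Cl-:8]`.

The forecaster thought the electron-rich pyrazole would accept negative charge reluctantly at C4. The neighbouring methyl group should add slightly to that reluctance. The forecaster expected real help only from the adjacent carboxamide group and the ring nitrogen. It reasoned that the carboxamide could delocalise charge into its carbonyl. The ring nitrogen should offer weak inductive withdrawal. The forecaster judged pyrrolide a weak, delocalised nucleophile. It mistakenly thought attack would cost pyrrolide that delocalisation, but the pyrrole ring stays aromatic when it bonds through nitrogen. The forecaster expected the anion to bind strongly to the amide hydrogen. Giving up part or all of that contact should raise the barrier. The amide hydrogen might still help the departing chloride near the transition state. Poor ring activation and a weak nucleophile should give a late, adduct-like transition state. The forecaster concluded that C4-N3 would be nearly formed but long. C4-Cl8 should be stretched, with chloride beginning to depart.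

In kind, the step is an attack by an anion at an aromatic carbon that bears a halogen.

Reading the drawing: the substrate has a five-membered ring with two adjacent nitrogens. Cl8 is bonded to C4, whose ring neighbours carry a methyl group and a carboxamide group. The pyrrolide is a five-membered ring anion with its formal charge on N3. C4-N3 forms and C4-Cl8 breaks.

Now for what the calculation says.

The structures and energies are those of OrbMol v2, which is a neural network potential. The measure is gas-phase electronic energy, from the complex of the two partners.

In the calculation the step has a 31.4 kcal/mol barrier. The blind guess of 33.0 kcal/mol for the barrier lies 1.6 kcal/mol over the calculated value. Next comes a reaction energy of -35.1 kcal/mol from one end of the path to the other, with the products still together as one complex. The start is one located arrangement of the partners, in one conformer, which need not be the lowest.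

Then the electrons and the bonds. GFN2-xTB provided both the charges and the Wiberg bond orders. Between the partners, the pyrrolide has given up electron density at the saddle point, and the substrate has taken up electron density at the transition state. The saddle point carries C4-N3 with a bond order of 0.42 at the saddle and C4-Cl8 with a bond order of 0.85.

Now the distances. The forming bond comes with C4-N3 measuring 1.41 Å at the path's end and a C4-N3 distance of 1.92 Å at the saddle. The guess of 1.80 Å for C4-N3 is 0.12 Å shorter than the calculated value. On the chlorine side the pair is a C4-Cl8 distance of 1.72 Å in the path's first minimum and a C4-Cl8 distance of 1.82 Å at the saddle point. The forecast of 2.20 Å for C4-Cl8 is 0.38 Å longer than the calculated value. The potential was built to copy ωB97M-V/def2-TZVPD. To agree with DFT on similar steps, the energy of the saddle point was lowered by three tenths of a kcal/mol. Not drawn is a hydrogen bond at the start, from a hydrogen on nitrogen of the substrate to N3.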